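How high a barrier stands between the substrate, the methyl acrylate and their joined product? The step as drawn is `Cc1c(C(=O)N[CH:9]CCC(=O)O)ccc2nc(N)nc(N)c12.COC(=O)[CH:8]=[CH2:1]>>COC(=O)[CH:8][CH2:1][C@H:9](CCC(=O)O)NC(=O)c1ccc2nc(N)nc(N)c2c1C`. The drawing shows an addition of a carbon radical to an alkene with an acceptor group.

Take the structures in turn. In the substrate, C9 carries the amide nitrogen, one hydrogen and a chain that ends in a carboxylic acid group. In the methyl acrylate, C1 is the methylene end of the alkene, and C8 is its other carbon, the one holding the ester group. One bond forms, C9-C1, and no bond breaks as drawn. C1-C8 falls to a single bond. In the product, C8 keeps the ester group and is drawn with one hydrogen and an open valence, and C9 is a stereocentre.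

Two questions about the geometry come next. How close are C9 and C1 at the transition state? How much has the alkene bond C1-C8 stretched there?

The optimised structure has C9-C1 at 2.28 Å in the transition state, beside C1-C8 of length 1.36 Å at the transition state. For comparison, the alkene bond shows C1-C8 of length 1.33 Å in the path's first minimum and C1-C8 at 1.49 Å at the end of the path. Beside these stands C9-C1 at 1.55 Å at the path's end.

Now for the energies: counting starts at the complex of the two partners, in gas-phase electronic energy. A neural network potential named OrbMol v2 gave both geometries and energies. How high, then, is the climb? The computation shows a barrier that comes to 5.4 kcal/mol. And where does the step finish? It closes with a -20.5 kcal/mol reaction energy between the path's two minima. A single arrangement and conformer of the partners was followed, and a lower one is not ruled out. The potential mimics ωB97M-V with def2-TZVPD.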